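`CC(C)/[CH:3]=[CH:1]/[C:8](C)(C)[O:4][C:9]#[N:6]`

Ring of the reacting atoms at the saddle point: six atoms, C3, C1, C8, O4, C9 and N6, in the step `CC(C)/[CH:3]=[CH:1]/[C:8](C)(C)[O:4][C:9]#[N:6]>>CC(C)[C@H:3]([CH:1]=[C:8](C)C)[N:6]=[C:9]=[O:4]`. Walk along the reactant from one end. C3 carries the isopropyl group and is double-bonded to C1. C1 is joined to C8, which bears two methyl groups and O4. O4 is joined to C9, and C9 is triple-bonded to N6. On the product side N6 is joined to C3, a new bond, and O4-C8 breaks. C8-C1 rises to a double bond, C1-C3 drops to a single bond, C9-O4 rises to a double bond, and N6-C9 drops to a double bond. As drawn, from left to right, this step is a [3,3]-sigmatropic rearrangement of an allylic cyanate or thiocyanate to an isocyanate or isothiocyanate.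

The saddle point and the minima on both sides were optimised at B3LYP-D3(BJ)/def2-SVP, and each other level below is a single point on those geometries. Three things to pin down for this one saddle point. How high is the barrier at each level? What is the reaction energy at each? How far does each barrier stand from the one at the geometry's own level?

Energies are given in electronic energy at B3LYP-D3(BJ)/def2-SVP in the gas phase and a barrier is counted from the reactant at its lowest located minimum, unless something else is named. For this step the calculation gives a barrier of 9.2 kcal/mol above the reactant at its lowest located minimum, in electronic energy at B3LYP-D3(BJ)/def2-SVP in the gas phase. Two of the other levels share one basis set, and I take them as a pair. One of them gives a barrier of 10.9 kcal/mol above the reactant at its lowest located minimum, in electronic energy at B3LYP/6-31G(d)//B3LYP-D3(BJ)/def2-SVP in the gas phase. The other gives a barrier of 18.8 kcal/mol above the reactant at its lowest located minimum, in electronic energy at M06-2X/6-31G(d)//B3LYP-D3(BJ)/def2-SVP in the gas phase. The remaining two share a different basis set. Here the first has a barrier of 11.3 kcal/mol above the reactant at its lowest located minimum, in electronic energy at PBE0-D3(BJ)/def2-TZVP//B3LYP-D3(BJ)/def2-SVP in the gas phase. The second has a barrier of 14.2 kcal/mol above the reactant at its lowest located minimum, in electronic energy at ωB97X-D/def2-TZVP//B3LYP-D3(BJ)/def2-SVP in the gas phase.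

Now the two ends of the path, levels in the same order. The starting entry is a -27.9 kcal/mol reaction energy between the reactant and the product, each at its lowest located minimum, in electronic energy at B3LYP-D3(BJ)/def2-SVP in the gas phase. The pair with the shared basis set comes next, with a -25.1 kcal/mol reaction energy between the reactant and the product, each at its lowest located minimum, in electronic energy at B3LYP/6-31G(d)//B3LYP-D3(BJ)/def2-SVP in the gas phase. Its partner shows a -21.8 kcal/mol reaction energy between the reactant and the product, each at its lowest located minimum, in electronic energy at M06-2X/6-31G(d)//B3LYP-D3(BJ)/def2-SVP in the gas phase. The other pair opens with a -27.6 kcal/mol reaction energy between the reactant and the product, each at its lowest located minimum, in electronic energy at PBE0-D3(BJ)/def2-TZVP//B3LYP-D3(BJ)/def2-SVP in the gas phase. It closes with a -26.4 kcal/mol reaction energy between the reactant and the product, each at its lowest located minimum, in electronic energy at ωB97X-D/def2-TZVP//B3LYP-D3(BJ)/def2-SVP in the gas phase.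

Last question, the shifts against the geometry's own level, once more in that order. Going from B3LYP-D3(BJ)/def2-SVP to B3LYP/6-31G(d)//B3LYP-D3(BJ)/def2-SVP, in electronic energy in the gas phase, raises the barrier, counted from the reactant at its lowest located minimum, by 1.7 kcal/mol. For the partner in that pair, going from B3LYP-D3(BJ)/def2-SVP to M06-2X/6-31G(d)//B3LYP-D3(BJ)/def2-SVP, in electronic energy in the gas phase, raises the barrier, counted from the reactant at its lowest located minimum, by 9.6 kcal/mol. On to the other pair: going from B3LYP-D3(BJ)/def2-SVP to PBE0-D3(BJ)/def2-TZVP//B3LYP-D3(BJ)/def2-SVP, in electronic energy in the gas phase, raises the barrier, counted from the reactant at its lowest located minimum, by 2.1 kcal/mol. And for the final level, going from B3LYP-D3(BJ)/def2-SVP to ωB97X-D/def2-TZVP//B3LYP-D3(BJ)/def2-SVP, in electronic energy in the gas phase, raises the barrier, counted from the reactant at its lowest located minimum, by 5.0 kcal/mol.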